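In the reaction `C[C@@H]1[C@@H](C(=O)N(C)C)[C@@:4]2(C)[N:2]=[N:1][C@@H:5]1[N:3]=[N:8]2>>C[C@@H]1[C@@H](C(=O)N(C)C)[C:4](C)=[N:2][N:1]=[CH:5]1.[N:3]#[N:8]`, the bridgehead carbons C4 and C5 are the reacting carbons: C4 carries a methyl group and C5 a hydrogen. The step drawn here, read from left to right, is a retro-Diels-Alder loss of dinitrogen from the bicyclic adduct of an azine and an alkene. The carbon bonded to C4 bears a dimethylamide group, and the carbon bonded to C5 bears a methyl group; these two neighbours are bonded to each other and make up the saturated two-carbon bridge of the bicycle. Another bridge is the nitrogen-nitrogen double bond of N1 and N2, with N2 on C4 and N1 on C5. The third bridge is the nitrogen-nitrogen double bond of N3 and N8, with N8 on C4 and N3 on C5. Each of the three bridges has two atoms, and any two of them, with C4 and C5, make a six-membered ring. Two bonds break: C4-N8 and N3-C5. The pair N3 and N8 leaves as dinitrogen, in which N8-N3 rises to a triple bond. In the product ring, made up of C4, N2, N1, C5 and the two saturated carbons, C4-N2 and C5-N1 each rise to a double bond and N1-N2 drops to a single bond. Both barriers are electronic energies in the gas phase, counted from the reactant at its lowest located minimum, on geometries from B3LYP-D3(BJ)/def2-SVP. -1.3 kcal/mol: by so much this step's barrier moves from B3LYP-D3(BJ)/def2-SVP, 9.6 kcal/mol, to B3LYP-D3(BJ)/def2-TZVP, 8.3 kcal/mol. For that change the class's median is -1.3 kcal/mol over 376 steps computed alike; eight of ten lie between -1.5 kcal/mol and -1.1 kcal/mol; this step lies inside that span. With the median of the class added, the barrier at B3LYP-D3(BJ)/def2-SVP met the one at B3LYP-D3(BJ)/def2-TZVP within 0.2 kcal/mol in eight of ten or more of the counted steps; the same sum and allowance serve for a next step computed alike. Left as it stands, this step's 9.6 kcal/mol at B3LYP-D3(BJ)/def2-SVP lies 1.3 kcal/mol from its barrier at B3LYP-D3(BJ)/def2-TZVP; once the median is added the distance is 0.0 kcal/mol (the sum: 8.3 kcal/mol): within the allowance. This step is one of the 376 steps counted.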